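`[nH:6]1[c:4]2c(nc1N)cc[n:9][c:3]2-[c:8]1[cH:7]ccc2[c:5]1[cH:1]ccc2`

A six-membered ring holding the nitrogen N9 is fused to a five-membered ring that carries an amino group and a nitrogen bearing H6, and a naphthalene hangs off this fused pair by a single bond from its C8 to C3. Here it is, with C8-C3 as the moving part: `[nH:6]1[c:4]2c(nc1N)cc[n:9][c:3]2-[c:8]1[cH:7]ccc2[c:5]1[cH:1]ccc2`

What happens here is the passage of two joined aromatic rings through a common plane. Next to the axis, C4 belongs to a fused ring, N9 is bare, C5 belongs to a fused ring and C7 bears a hydrogen. Going through the plane brings C5 past N9 and C7 past C4. A neural network potential named OrbMol v2 yielded geometries and energies.

The forecaster weighed what each edge of the bond would cost in the flat form. On the C5 edge, the peri hydrogen H1 pointed at N9, the naphthyl's bulkiest contact, yet it met only a lone pair, which made it far softer than in a phenylnaphthalene and perhaps even slightly attractive until forced too tight. On the C7 edge, H7 faced H6, and the forecaster judged this clash moderate, since the five-membered ring splayed that hydrogen outward. The minimum was therefore expected to be clearly twisted but short of perpendicular, with H6 leaning gently toward the naphthalene's pi face for a little extra stabilization. Conjugation across the bond seemed to recover some energy in the flat form, though too little to offset the contacts there and the lost contact with the pi face. Passing through the plane was then judged a modest cost, well below that of a hindered biaryl with two hydrogens facing the peri position.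

Now the calculation. Numbers mean gas-phase electronic energy, counted from the first minimum, if nothing else is said. The turn needs a climb of 9.3 kcal/mol in electronic energy to the saddle point. The barrier comes from one initial conformer. The same passage carries a barrier of 9.8 kcal/mol in free energy at 298 K, Grimme's treatment of low modes. End minus start is 0.0 kcal/mol in electronic energy, too little to call one the lower. In free energy at 298 K, the end minus the start is 0.0 kcal/mol.

Geometry next, starting with the rings. At the transition state the angle between the two ring planes comes to 4°; it is about 55° before the turn and about 55° after the turn. At the saddle point the torsion angle C5-C8-C3-C4 comes to 176°. Then the contacts on each edge. Where C5 passes N9, the nearest approach is H1···N9 at 2.07 Å. On the edge where C7 faces C4, the closest contact at the saddle point is H7···H6 at 1.70 Å. The pivot and its neighbours come last. C8-C3 goes from 1.49 Å before the turn to 1.50 Å at the saddle and to 1.49 Å after the turn. The angle C8-C3-N9 moves from 120° through 118° at the transition state to 120°. The potential imitates ωB97M-V in def2-TZVPD.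

Time to score the forecast. The guess of 6.0 kcal/mol for the barrier in electronic energy was 3.3 kcal/mol too low. The guess of 50° for the twist at the start was about 5° too narrow. The passage with C5 facing C4 was not computed.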